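Groups around the reacting atoms, from the drawing: `C[C:9](=[CH2:5])[O:8][CH2:3][C:7]#[C:6]c1ccccc1>>C[C:9]([CH2:5][C:6](c1ccccc1)=[C:7]=[CH2:3])=[O:8]`. C9 carries a methyl group and is double-bonded to the terminal methylene carbon C5. O8 joins C9 to the methylene carbon C3, and C3 is bonded to the alkyne carbon C7. C6, the other alkyne carbon, carries the phenyl ring.

What has to change: C5-C6 forms and O8-C3 breaks. C9-O8 rises to a double bond, C5-C9 drops to a single bond, C3-C7 rises to a double bond, and C7-C6 goes from triple to double. At the transition state the reacting atoms form a ring of six atoms.

The step drawn here, read from left to right, is a propargyl Claisen-type [3,3]-sigmatropic rearrangement to an allene.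

The forecaster reasoned that the methyl on C9 would stabilize partial positive character at that carbon as the carbon-oxygen bond loosened, which should lower the barrier. It expected the phenyl on C6 to lower the barrier too, since the ring should delocalize the partial radical or anionic character at the developing allene carbon. Against that, bending the linear alkyne toward the cyclic geometry should cost energy. The forecaster concluded that the barrier would come from a balance of the three.

The forecaster reasoned that the step should release energy, since a strong carbonyl double bond and a new carbon-carbon single bond would replace a carbon-oxygen single bond and a carbon-carbon double bond. It thought the change from alkyne to allene would be roughly neutral or slightly unfavorable. It expected the phenyl conjugated with the allene and the stable methyl ketone to help.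

Now the energies. The setting, unless another is named: electronic energy, ωB97M-V/def2-TZVP//B3LYP-D3(BJ)/def2-SVP, the gas phase, with a barrier measured from the reactant at its lowest located minimum.

The climb over the saddle point comes out as a 33.3 kcal/mol barrier at ωB97M-V/def2-TZVP//B3LYP-D3(BJ)/def2-SVP in the gas phase, in electronic energy, above the reactant at its lowest located minimum. The blind forecast of 29.0 kcal/mol for the barrier in electronic energy above the reactant at its lowest located minimum at ωB97M-V/def2-TZVP//B3LYP-D3(BJ)/def2-SVP in the gas phase came out 4.3 kcal/mol too low.

The path has its own starting minimum, and that zero yields a 30.2 kcal/mol barrier at ωB97M-V/def2-TZVP//B3LYP-D3(BJ)/def2-SVP in the gas phase, in electronic energy, above the minimum at the reactant end of the path.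

Next, the same structures under other functionals: with the saddle point and the minima on both sides kept as optimised at B3LYP-D3(BJ)/def2-SVP, the barrier in electronic energy above the reactant at its lowest located minimum in the gas phase comes to 28.5 kcal/mol at B3LYP-D3(BJ)/def2-SVP, 33.5 kcal/mol at M06-2X/6-311+G(d,p), 30.7 kcal/mol at PBE0-D3(BJ)/def2-SVP, 34.7 kcal/mol at ωB97X-D/def2-SVP and 33.3 kcal/mol at ωB97M-V/def2-TZVP. The shifts come one functional at a time. With B3LYP-D3(BJ)/def2-SVP as the reference, M06-2X/6-311+G(d,p)//B3LYP-D3(BJ)/def2-SVP gives a barrier, counted from the reactant at its lowest located minimum, that is 5.0 kcal/mol higher, in electronic energy in the gas phase. Next, with B3LYP-D3(BJ)/def2-SVP as the reference, PBE0-D3(BJ)/def2-SVP//B3LYP-D3(BJ)/def2-SVP gives a barrier, counted from the reactant at its lowest located minimum, that is 2.2 kcal/mol higher, in electronic energy in the gas phase. Then, with B3LYP-D3(BJ)/def2-SVP as the reference, ωB97X-D/def2-SVP//B3LYP-D3(BJ)/def2-SVP gives a barrier, counted from the reactant at its lowest located minimum, that is 6.2 kcal/mol higher, in electronic energy in the gas phase.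

Continuum solvent comes last. Going from the gas phase to a conductor-like polarizable continuum model of acetonitrile at B3LYP-D3(BJ)/def2-SVP, in electronic energy, moves the barrier, counted from the reactant at its lowest located minimum, by 0.3 kcal/mol: the two values count as about the same, and going from the gas phase to the SMD (solvation model based on density) continuum model of acetonitrile at B3LYP-D3(BJ)/def2-SVP, in electronic energy, moves the barrier, counted from the reactant at its lowest located minimum, by 0.1 kcal/mol: the two values count as about the same. Then the second solvent: going from the gas phase to a conductor-like polarizable continuum model of toluene at B3LYP-D3(BJ)/def2-SVP, in electronic energy, moves the barrier, counted from the reactant at its lowest located minimum, by 0.2 kcal/mol: the two values count as about the same, and going from the gas phase to the SMD (solvation model based on density) continuum model of toluene at B3LYP-D3(BJ)/def2-SVP, in electronic energy, moves the barrier, counted from the reactant at its lowest located minimum, by 0.1 kcal/mol: the two values count as about the same.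

The step ends at the allene ketone `C=C=C(CC(C)=O)c1ccccc1`. The path yields a reaction energy of -24.2 kcal/mol at ωB97M-V/def2-TZVP//B3LYP-D3(BJ)/def2-SVP in the gas phase, in electronic energy, between the minima at the two ends of the path. The geometry's own functional has a reaction energy of -24.8 kcal/mol at B3LYP-D3(BJ)/def2-SVP in the gas phase, in electronic energy, between the minima at the two ends of the path. The calculation reports a reaction energy of -23.3 kcal/mol at ωB97M-V/def2-TZVP//B3LYP-D3(BJ)/def2-SVP in the gas phase, in electronic energy, between the reactant and the product, each at its lowest located minimum. The blind forecast of -16.0 kcal/mol for the reaction energy in electronic energy between the reactant and the product, each at its lowest located minimum at ωB97M-V/def2-TZVP//B3LYP-D3(BJ)/def2-SVP in the gas phase came out 7.3 kcal/mol too high.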